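`CC[C@@]1(C(=O)OC)C[C@@H:8]2[CH:6]=[CH:7][C@H:5]1[N:4]=[N:3]2>>CC[C@@]1(C(=O)OC)C[CH:8]=[CH:6][CH:7]=[CH:5]1.[N:3]#[N:4]`

`COC[C@@]1(C(=O)OC)C[C@@H:8]2[CH:6]=[CH:7][C@H:5]1[N:4]=[N:3]2>>COC[C@@]1(C(=O)OC)C[CH:8]=[CH:6][CH:7]=[CH:5]1.[N:3]#[N:4]`

The two reactions drawn here belong to one class: read from left to right, each is a retro-Diels-Alder loss of dinitrogen from the bridged adduct of an azine and an alkene or allene.

The single change between the two structures is one substituent on one ring carbon: the ethyl member carries an ethyl group there, and the methoxymethyl member carries a methoxymethyl group, whose chain places an ether oxygen between a methylene and a terminal methyl. The rest of the two drawings is the same atom for atom. Each reactant is a bridged bicycle with C5 and C8 as its bridgeheads, each bearing one hydrogen. Three bridges join these two atoms: N4 and N3, linked by a double bond; C7 and C6, also linked by a double bond; and a pair of unlabelled carbons, a quaternary carbon bonded to C5 and a methylene bonded to C8. The quaternary carbon bears the changed group and a methyl ester group. The changed group thus stands on a carbon next to C5, an atom that loses a bond; that quaternary carbon neither gains nor loses a bond itself.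

In both members, C8-N3 and N4-C5 break. N3-N4 rises to a triple bond, C8-C6 and C5-C7 each rise to a double bond, and C7-C6 drops to a single bond. The products are dinitrogen and a cyclohexadiene. The six-membered carbocycle of the reactant stays as the ring of that diene, with the quaternary carbon still bearing both its substituents.

Either member's barrier starts from the reactant at its lowest located minimum; every barrier below is an electronic energy at B3LYP-D3(BJ)/def2-SVP; both media use one set of geometries, optimised in the gas phase; a gap is called only where it is larger than 1.0 kcal/mol.

The ethyl member's barrier stands at 7.1 kcal/mol and the methoxymethyl member's at 8.3 kcal/mol in the gas phase; the gap is 1.2 kcal/mol, and the lower barrier is the ethyl member's.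

For the ethyl member the barrier in a conductor-like polarizable continuum model of toluene is 8.0 kcal/mol, for the methoxymethyl member it is 9.2 kcal/mol, a gap of 1.2 kcal/mol with the ethyl member as the lower.

Going from the gas phase to the conductor-like model of toluene, the barrier of the ethyl member moves by +0.9 kcal/mol, that of the methoxymethyl member by +0.9 kcal/mol: taken as the methoxymethyl member's barrier less the ethyl member's, the gap is +1.2 kcal/mol before the change and after, the same to the tenth.

Among 416 counted pairs that 385 reactions of the class form, a barrier's move has a median size of 1.0 kcal/mol, a gap's move one of 0.1 kcal/mol, and eight of ten gaps move by no more than 0.2 kcal/mol; of the 71 pairs whose gap is called in the gas phase, the order in the conductor-like model of toluene is the same in 58, the reverse in none and too close to call in 13; this pair is one of those counted.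

Where a further pair of the class comes in, the estimate of the gap in the conductor-like model of toluene is the gap in the gas phase, to within 0.2 kcal/mol in eight cases of ten; the barriers themselves move at least twice as far: 1.0 kcal/mol in the median against 0.1 kcal/mol; none of these numbers says how accurate the continuum model is.

With 0.0 kcal/mol, the move of this pair's gap lies within the allowance of 0.2 kcal/mol; the ethyl member has the lower barrier in the gas phase and in the conductor-like model of toluene alike: the order holds.

How often such an estimate holds was counted on some computed cases of the class; for further cases it may hold less often.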